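In `N#Cc1cccc([CH2:3][OH:9])c1.C/[CH:2]=[N:1]/C>>N#Cc1cccc([CH:3]=[O:9])c1.C[CH2:2][NH:1]C` the bonds to be made are H3-C2 and H9-N1, and the bonds to be broken are H3-C3 and O9-H9. As drawn, from left to right, this step is an uncatalysed transfer of two hydrogens from an alcohol to an imine.

The alcohol `N#Cc1cccc([CH2:3][OH:9])c1` is built on a benzene ring of six carbons that carries a cyano group and a hydroxymethyl group, with one ring carbon between the two substituents. C3 is the carbon of the hydroxymethyl group, joined directly to the ring. Besides the ring, C3 bears O9, H3 and one further hydrogen, and O9 bears H9. The ring and the cyano group carry no reacting atom, and their bonds are drawn alike on both sides of the equation. The imine `C/[CH:2]=[N:1]/C` has four heavy atoms. Its double bond C2-N1 joins C2, which bears a methyl group and one hydrogen, to N1, which bears a methyl group. All four species are drawn neutral.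

The hydrogen H3 passes from C3 to C2, and H9 passes from O9 to N1. Each molecule of the pair therefore gives or takes one hydrogen at carbon and one at a heteroatom. C3-O9 rises to a double bond, and C2-N1 drops to a single bond. What is new in `N#Cc1cccc([CH:3]=[O:9])c1` is the aldehyde group at C3, which keeps the further hydrogen and the bond to the ring. What is new in `C[CH2:2][NH:1]C` is a methylene carbon at C2 and a secondary amine nitrogen at N1, which bears the former H9, its methyl group and C2.

Electronic energies in the gas phase, barriers from the separated molecules; both levels on geometries from B3LYP-D3(BJ)/def2-SVP. Between B3LYP-D3(BJ)/def2-SVP and ωB97M-V/def2-TZVP this step's barrier moves by +10.3 kcal/mol: from 15.7 kcal/mol to 26.0 kcal/mol. That move has a median of +11.0 kcal/mol in its class (31 steps computed alike) and runs from +10.3 kcal/mol to +12.4 kcal/mol in eight of ten: this step lies at the lower edge of that span. In eight of ten or more of these steps the class's median, added to the barrier at B3LYP-D3(BJ)/def2-SVP, gave the barrier at ωB97M-V/def2-TZVP to within 1.4 kcal/mol: on a next step of the class computed alike allow for that much. For this step too the sum came within the allowance: 26.7 kcal/mol, 0.7 kcal/mol from its barrier at ωB97M-V/def2-TZVP.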